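`C/[N+:7]([CH2-:9])=[CH:5]/[C:10](C)=[O:8].CO[C:2]#[CH:3]>>CO[C:2]1=[CH:3][C@H:5]([C:10](C)=[O:8])[N:7](C)[CH2:9]1`

`C/[N+:7]([CH2-:9])=[CH:5]/[C:10](C)=[O:8].Br[C:2]#[CH:3]>>C[N:7]1[CH2:9][C:2](Br)=[CH:3][C@H:5]1[C:10](C)=[O:8]`

One class holds both reactions shown: taken from left to right as drawn, either one is a 1,3-dipolar cycloaddition of an azomethine ylide to an alkyne.

Note to self: the ylide is common to both reactions. The same azomethine ylide stands on the left-hand side of each: C9 is a methylene end with a formal minus charge, N7 carries a methyl group and a formal plus charge, and C5 is double-bonded to N7 and holds an acetyl group, attached through C10, with O8 as its carbonyl oxygen. Its partner is a terminal alkyne, with C2 triple-bonded to C3 and a hydrogen on C3. The right-hand side of each reaction is a single neutral molecule, built on a five-membered ring of C2, C3, C5, N7 and C9. Two bonds are new: C5-C3 and C9-C2. No pair of bonded atoms comes apart. C3-C2, triple on the left, is a double bond in the ring, and the carbon-nitrogen bond at C5, double on the left, is single in the ring. The formal charges on C9 and N7 are gone, and C5 is now a stereocentre. One group is changed: the methoxy member has a methoxy group on C2, bonded through its oxygen, and the bromo member has a bromine atom there. On both sides of each reaction, that group sits directly on C2, one of the atoms whose bonds change.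

For both members the reaction energy is taken between the separate, relaxed molecules of the two sides, right-hand side less left-hand side; the four numbers rest on the structures optimised in the gas phase; only the medium changes; the reaction energies stay electronic and at B3LYP-D3(BJ)/def2-SVP; a difference of 1.0 kcal/mol or less is too close to call; above that, the lower reaction energy is the more negative or less positive one.

In the gas phase the methoxy member shows a reaction energy of -78.8 kcal/mol, the bromo member one of -75.0 kcal/mol, so that the methoxy member lies 3.8 kcal/mol lower.

In a conductor-like polarizable continuum model of acetonitrile the reaction energy of the methoxy member is -72.8 kcal/mol and that of the bromo member -69.9 kcal/mol: a difference of 2.9 kcal/mol, and the methoxy member lies lower.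

On paper, the bromo member's reaction forwards and the methoxy member's backwards add up to an exchange, whose energy is the bromo member's reaction energy less the methoxy member's.

From the gas phase to the conductor-like model of acetonitrile, +6.0 kcal/mol is the shift of the methoxy member's reaction energy and +5.1 kcal/mol that of the bromo member's; with its sign, the difference is +3.8 kcal/mol before and +2.9 kcal/mol after the change, 0.9 kcal/mol apart.

In this class, where 545 pairs of 374 reactions are counted, a reaction energy shifts by 4.2 kcal/mol in the median, a difference by 0.8 kcal/mol (sizes only); eight in ten differences change by 1.5 kcal/mol at most; ranking is possible in the gas phase for 468 pairs: in the conductor-like model of acetonitrile the ranking comes out the same in 444, opposite in none, too close to call in 24; that count includes this pair.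

For one more pair from the class, the difference in the gas phase serves as the estimate in the conductor-like model of acetonitrile, to within 1.5 kcal/mol eight times out of ten; of the 468 ranked pairs the ranking survives in 444; for a single reaction energy the median shift is 4.2 kcal/mol, two times the difference's 0.8 kcal/mol or more; the 1.5 kcal/mol reflects how the differences scatter, not how accurate the continuum model is.

This pair: a change of 0.9 kcal/mol in the difference, within the 1.5 kcal/mol that covers eight pairs in ten; the methoxy member stays the lower member, in the gas phase and in the conductor-like model of acetonitrile.

How often such an estimate holds was counted on some computed cases of the class; for further cases it may hold less often.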